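Question: how does the acyclic carbamate `[H]/N=C(/C)OC(N)=O` expel carbon dioxide, which bonds change on the way, and how high is the barrier?

Start with the structure as drawn, `[H]/N=[C:9](/C)[O:6][C:8](=O)[NH2:4]`. C9 carries a methyl group, a doubly bonded imino nitrogen with its hydrogen, and the oxygen O6. O6 links C9 to C8. C8 in turn carries a carbonyl oxygen and the amino nitrogen N4. The products are `[H]/N=[C:9](/C)[NH2:4]` and `O=[C:8]=[O:6]`, so the amino group must move from C8 to C9. In bond terms, C9-N4 forms, C9-O6 breaks and C8-N4 breaks, while C8-O6 rises to a double bond. The reacting atoms C9, O6, C8 and N4 make up a ring of four atoms at the transition state.

What would one expect from the structures alone? The forecaster reasoned that C9 should attract the lone pair of N4, since C9 bears both the imino nitrogen and O6. The forecaster thought that N4 would be a poor nucleophile because its lone pair is shared with the carbonyl group on C8. It reasoned that the narrow angles of the small ring would add to the cost, so a costly climb was expected. On the sequence, the forecaster argued that the arrival of N4 at C9 would weaken the link to O6. The forecaster inferred that only then could O6 draw electron density into C8, so that the bond from C8 to N4 would give way after the bond from C9 to O6. The forecaster concluded that the transition state would be late because this amide-type bond would be the final one to break. It pictured a path in two stages: an addition that would build the new bond at C9, then a fragmentation that would set carbon dioxide free.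

Now the path itself, from the reactant end to the product end. Two conventions are needed for it: what follows is electronic energy at B3LYP-D3(BJ)/def2-SVP in the gas phase wherever nothing else is named, with each barrier counted from the minimum at the reactant end of the path, and the bond orders are of Wiberg's kind, in the IAO basis.

The place to look on the way up is the pair of bonds at C9, with the bond from C8 to N4 beside them. 26% into the stretch of the path in which the bonds change, the electronic energy at B3LYP-D3(BJ)/def2-SVP in the gas phase stands at 31.8 kcal/mol above the minimum at the reactant end of the path; C9-N4 is 2.09 Å long (bond order 0.17), C9-O6 is 1.64 Å long (0.69), C8-N4 is 1.46 Å long (0.94).

Where is the top? For the molecule at hand, the transition state comes at 46% of the stretch of the path in which the bonds change. There the calculation finds a barrier in electronic energy above the minimum at the reactant end of the path at B3LYP-D3(BJ)/def2-SVP in the gas phase that comes to 43.5 kcal/mol. A single-point energy on the same geometry yields a barrier in electronic energy above the minimum at the reactant end of the path at ωB97M-V/def2-TZVP//B3LYP-D3(BJ)/def2-SVP in the gas phase that comes to 45.2 kcal/mol. As to the height, the blind forecast of 40.0 kcal/mol for the barrier in electronic energy above the minimum at the reactant end of the path at B3LYP-D3(BJ)/def2-SVP in the gas phase lies 3.5 kcal/mol under the calculated value. Concerning the place of the saddle point: the blind forecast that the transition state would be late does not hold: judged by how far the bond changes have come, the transition state is central.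

Beyond the top, the thing to watch is the link between the migrating nitrogen and the carbon dioxide fragment. 76% into the stretch of the path in which the bonds change, the electronic energy at B3LYP-D3(BJ)/def2-SVP in the gas phase stands at 20.8 kcal/mol above the minimum at the reactant end of the path; C9-N4 is 1.51 Å long (bond order 0.92), C9-O6 is 2.22 Å long (0.05), C8-N4 is 1.80 Å long (0.43).

Do the breaking bonds change one after the other? The blind forecast that C9-O6 would change before C8-N4 along the path holds: along the path C9-O6 changes before C8-N4. Finally, for the number of stages, the forecast that the path would run in two stages does not hold: the path has a single stage.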